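All four paths start from the same two molecules, the furan `CC[c:3]1o[cH:1][cH:5][cH:2]1` and the alkene `N#C/[CH:4]=[CH:9]/Cl`. The furan ring holds five atoms: the oxygen, flanked by C3, which bears the ethyl group, and by C1, which bears a hydrogen, with C2 and C5 completing the ring. On the alkene, C4 bears the cyano group and C9 bears the chlorine. Each path joins C3 and C1 to the two alkene carbons, and two new carbon-carbon bonds form. C2-C5 rises to a double bond. C3-C2 and C5-C1 drop to single bonds, and C4-C9 drops to a single bond. Every product has a new six-membered carbon ring made of C3, C2, C5, C1, C9 and C4, and the oxygen bridges C3 and C1. The ethyl group, the chlorine and the cyano group stay on their carbons. At the transition state, the reacting atoms form a ring of six atoms.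

The fork lies in two choices. One is which alkene carbon goes to which furan carbon. On the ortho paths C3-C4 and C1-C9 form, and the cyano-bearing carbon ends bonded to the ethyl-bearing carbon. On the meta paths C3-C9 and C1-C4 form, and the chlorine-bearing carbon takes that place. The other choice goes by the names endo and exo, and it gives each connectivity two stereoisomeric products. The four products are `CC[C@@]12C=C[C@@H](O1)[C@H](Cl)[C@H]2C#N` on the exo ortho path, `CC[C@]12C=C[C@H](O1)[C@@H](C#N)[C@@H]2Cl` on the endo meta path, `CC[C@@]12C=C[C@@H](O1)[C@@H](C#N)[C@@H]2Cl` on the exo meta path and `CC[C@@]12C=C[C@@H](O1)[C@@H](Cl)[C@@H]2C#N` on the endo ortho path. Three questions stand open. How far has each new bond come at each transition state? How high is each barrier? What sets the four transition states apart?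

By bond order is meant the Wiberg bond order in the IAO basis, at B3LYP-D3(BJ)/def2-SVP. The exo ortho path joins C3 to C4 and C1 to C9. C3-C4 stands at 25% of its change in bond order at the transition state of the exo ortho path, and C1-C9 stands at 61% of its change in bond order. On average the two forming bonds stand at 43% of their change in bond order. For the energies that now enter, unless something else is named, an energy here is an electronic energy at ωB97M-V/def2-TZVP on geometries from B3LYP-D3(BJ)/def2-SVP in the gas phase, and a barrier is counted from the separated molecules. The calculation puts the climb at a barrier of 17.3 kcal/mol in electronic energy above the separated molecules at ωB97M-V/def2-TZVP//B3LYP-D3(BJ)/def2-SVP in the gas phase on the exo ortho path.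

The endo meta path joins C3 to C9 and C1 to C4. C3-C9 stands at 50% of its change in bond order at the transition state of the endo meta path, and C1-C4 stands at 43% of its change in bond order. On average the two forming bonds stand at 46% of their change in bond order. This path has a barrier of 19.5 kcal/mol in electronic energy above the separated molecules at ωB97M-V/def2-TZVP//B3LYP-D3(BJ)/def2-SVP in the gas phase on the endo meta path.

The exo meta path forms the same two bonds, C3-C9 and C1-C4. C3-C9 stands at 54% of its change in bond order at the transition state of the exo meta path, and C1-C4 stands at 38% of its change in bond order. On average the two forming bonds stand at 46% of their change in bond order. Its computed climb is a barrier of 18.5 kcal/mol in electronic energy above the separated molecules at ωB97M-V/def2-TZVP//B3LYP-D3(BJ)/def2-SVP in the gas phase on the exo meta path.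

The endo ortho path returns to C3-C4 and C1-C9. C3-C4 stands at 34% of its change in bond order at the transition state of the endo ortho path, and C1-C9 stands at 56% of its change in bond order. On average the two forming bonds stand at 45% of their change in bond order. Here the calculation finds a barrier of 18.0 kcal/mol in electronic energy above the separated molecules at ωB97M-V/def2-TZVP//B3LYP-D3(BJ)/def2-SVP in the gas phase on the endo ortho path.

Now the barriers stand side by side, beginning with the two ortho paths. The barrier in electronic energy above the separated molecules at ωB97M-V/def2-TZVP//B3LYP-D3(BJ)/def2-SVP in the gas phase of the exo ortho path and that of the endo ortho path lie 0.7 kcal/mol apart, which counts as about the same. The exo ortho path and the endo ortho path lie too close to name a winner. Within the meta pair, the barrier in electronic energy above the separated molecules at ωB97M-V/def2-TZVP//B3LYP-D3(BJ)/def2-SVP in the gas phase on the endo meta path, 19.5 kcal/mol, and that on the exo meta path, 18.5 kcal/mol, are about the same. Within the endo pair, the barrier in electronic energy above the separated molecules at ωB97M-V/def2-TZVP//B3LYP-D3(BJ)/def2-SVP in the gas phase on the endo meta path, 19.5 kcal/mol, is higher than that on the endo ortho path, 18.0 kcal/mol. Within the exo pair, the barrier in electronic energy above the separated molecules at ωB97M-V/def2-TZVP//B3LYP-D3(BJ)/def2-SVP in the gas phase on the exo meta path, 18.5 kcal/mol, is higher than that on the exo ortho path, 17.3 kcal/mol. The four paths show a range of 2.2 kcal/mol between the lowest and the highest value of the barrier in electronic energy above the separated molecules at ωB97M-V/def2-TZVP//B3LYP-D3(BJ)/def2-SVP in the gas phase in the series.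

What distinguishes the transition states themselves? How evenly have the two new bonds come on each path? In rising order of the synchronicity at the transition state: the exo ortho path, 0.59; the endo ortho path, 0.75; the exo meta path, 0.82; the endo meta path, 0.92. Which bond has come further on the two ortho paths? C1-C9 is further along than C3-C4 at the transition state of the exo ortho path, and C1-C9 is further along than C3-C4 at the transition state of the endo ortho path. Where do the saddle points stand on the way from the starting molecules to the products? The transition state is central in all four paths. The products remain. What energy separates each of them from the starting molecules? In rising order of the reaction energy in electronic energy between the separate, relaxed molecules of the two sides at ωB97M-V/def2-TZVP//B3LYP-D3(BJ)/def2-SVP in the gas phase: the endo ortho path, -16.5 kcal/mol, and the exo meta path, -16.1 kcal/mol, and the exo ortho path, -16.0 kcal/mol, and the endo meta path, -15.7 kcal/mol, about the same.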